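`FC(F)(F)S[C:5]([O:1][CH2:7][CH:9]=[CH2:4])=[S:3]`

S3-C4 has to form and O1-C7 has to break in `FC(F)(F)S[C:5]([O:1][CH2:7][CH:9]=[CH2:4])=[S:3]>>FC(F)(F)S[C:5](=[O:1])[S:3][CH2:4][CH:9]=[CH2:7]`. What else has to change? In the drawing, C5 begins with a single bond to O1 and a double bond to S3, and these two exchange roles: C5-O1 rises to a double bond and S3-C5 drops to a single bond. The three-carbon chain shows the same exchange: C7-C9 rises to a double bond and C9-C4 drops to a single bond. The sulfur that carries the trifluoromethyl group stays on C5 on both sides.

The step drawn here, read from left to right, is a concerted [3,3] rearrangement of an O-allylic thiono compound to the S-allylic thiolo compound.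

Where does the geometry of this step come from, and what does the saddle point look like? The saddle point and the minima on both sides were optimised at B3LYP-D3(BJ)/def2-SVP, in gas phase. At the saddle point the reacting atoms form a ring of six atoms, a chair.

Barriers are counted from the reactant at its lowest located minimum; unless something else is named they are given in electronic energy, in the gas phase, at B3LYP-D3(BJ)/def2-SVP. How high is the barrier, and what separates the two ends of the step? The level of the geometry has a barrier above the reactant at its lowest located minimum, in electronic energy at B3LYP-D3(BJ)/def2-SVP in the gas phase that comes to 22.1 kcal/mol. For the two ends it has a reaction energy between the reactant and the product, each at its lowest located minimum, in electronic energy at B3LYP-D3(BJ)/def2-SVP in the gas phase that comes to -13.2 kcal/mol.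

A sceptic stops here. One level supplies one number, and how much of that number belongs to the level? Each of the other levels is a single point on these same geometries, and each has to be asked in turn.

The first candidate is B3LYP/6-31G(d). It has a barrier above the reactant at its lowest located minimum, in electronic energy at B3LYP/6-31G(d)//B3LYP-D3(BJ)/def2-SVP in the gas phase that comes to 23.3 kcal/mol. For the two ends it gives a reaction energy between the reactant and the product, each at its lowest located minimum, in electronic energy at B3LYP/6-31G(d)//B3LYP-D3(BJ)/def2-SVP in the gas phase that comes to -12.7 kcal/mol. What is the shift? With B3LYP-D3(BJ)/def2-SVP as the reference, B3LYP/6-31G(d)//B3LYP-D3(BJ)/def2-SVP gives a barrier, counted from the reactant at its lowest located minimum, that is 1.2 kcal/mol higher, in electronic energy in the gas phase.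

What happens with the same basis set under another functional name? The candidate is M06-2X/6-31G(d), with a barrier above the reactant at its lowest located minimum, in electronic energy at M06-2X/6-31G(d)//B3LYP-D3(BJ)/def2-SVP in the gas phase that comes to 27.6 kcal/mol. Its balance for the step comes out as a reaction energy between the reactant and the product, each at its lowest located minimum, in electronic energy at M06-2X/6-31G(d)//B3LYP-D3(BJ)/def2-SVP in the gas phase that comes to -11.6 kcal/mol. And the shift? With B3LYP-D3(BJ)/def2-SVP as the reference, M06-2X/6-31G(d)//B3LYP-D3(BJ)/def2-SVP gives a barrier, counted from the reactant at its lowest located minimum, that is 5.5 kcal/mol higher, in electronic energy in the gas phase.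

That leaves the two levels sharing a basis set of their own. The first of them, PBE0-D3(BJ)/def2-TZVP, has a barrier above the reactant at its lowest located minimum, in electronic energy at PBE0-D3(BJ)/def2-TZVP//B3LYP-D3(BJ)/def2-SVP in the gas phase that comes to 24.8 kcal/mol. Its figure for the two ends is a reaction energy between the reactant and the product, each at its lowest located minimum, in electronic energy at PBE0-D3(BJ)/def2-TZVP//B3LYP-D3(BJ)/def2-SVP in the gas phase that comes to -15.5 kcal/mol. Against the reference, with B3LYP-D3(BJ)/def2-SVP as the reference, PBE0-D3(BJ)/def2-TZVP//B3LYP-D3(BJ)/def2-SVP gives a barrier, counted from the reactant at its lowest located minimum, that is 2.7 kcal/mol higher, in electronic energy in the gas phase.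

The second, ωB97X-D/def2-TZVP, has a barrier above the reactant at its lowest located minimum, in electronic energy at ωB97X-D/def2-TZVP//B3LYP-D3(BJ)/def2-SVP in the gas phase that comes to 27.7 kcal/mol. For the two ends there stands a reaction energy between the reactant and the product, each at its lowest located minimum, in electronic energy at ωB97X-D/def2-TZVP//B3LYP-D3(BJ)/def2-SVP in the gas phase that comes to -15.2 kcal/mol. One question remains, the shift of this last candidate: with B3LYP-D3(BJ)/def2-SVP as the reference, ωB97X-D/def2-TZVP//B3LYP-D3(BJ)/def2-SVP gives a barrier, counted from the reactant at its lowest located minimum, that is 5.6 kcal/mol higher, in electronic energy in the gas phase.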